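`C[Se@@:7]([CH2:8][C:4](c1ccc(Cl)cc1)=[CH2:5])=[O:1]`

Which groups sit on the reacting atoms? Selenium, Se7, carries a methyl group and the oxygen O1, and it is bonded to the methylene carbon C8. C8 is joined to C4, the inner carbon of the alkene, and C4 bears a para-chlorophenyl group. C5, the other alkene carbon, is a terminal methylene with two hydrogens and no further group. As drawn, the step is `C[Se@@:7]([CH2:8][C:4](c1ccc(Cl)cc1)=[CH2:5])=[O:1]>>C[Se:7][O:1][CH2:5][C:4](c1ccc(Cl)cc1)=[CH2:8]`. The step drawn here, read from left to right, is a [2,3]-sigmatropic rearrangement of an allylic sulfoxide or selenoxide (the Mislow-Evans type).

How are the reacting atoms joined at the start? They form an open chain: O1, Se7, C8, C4, C5. Se7-O1 is drawn as a double bond, and so is C5-C4, while C8-Se7 and C4-C8 are drawn as single bonds. The drawing gives Se7 a defined configuration, with the methyl group, O1 and C8 as its three substituents.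

Which bonds are made and lost? One bond forms: C5-O1 joins the two ends of the chain. One bond breaks: C8-Se7, which parts C8 from selenium.

Which bonds change their order? C4-C8 rises to a double bond. C5-C4 drops to a single bond. Se7-O1 drops to a single bond.

What shape do the reacting atoms take at the transition state? At the saddle point, O1, Se7, C8, C4 and C5 form a ring of five atoms.

What is new in the product? O1 now bridges Se7 and C5, and Se7 bears the methyl group and O1 alone, with no configuration left to draw there. C8 is now the terminal methylene of the alkene, and the para-chlorophenyl group stays on C4.

Barriers from the reactant at its lowest located minimum, in electronic energy, in the gas phase, on geometries optimised at B3LYP-D3(BJ)/def2-SVP. The barrier of this step: 10.9 kcal/mol at B3LYP-D3(BJ)/def2-SVP; 17.7 kcal/mol at ωB97M-V/def2-TZVP; the move, +6.8 kcal/mol. Eight of ten of the 99 steps of its class computed alike show a move between +7.3 kcal/mol and +13.6 kcal/mol, with a median of +12.1 kcal/mol: this step lies under the lower end of that span. What to allow for on a next step of this class computed alike: 4.8 kcal/mol around the barrier at B3LYP-D3(BJ)/def2-SVP with the class's median added, as in eight of ten or more of these steps. This step's own sum, 23.0 kcal/mol, misses its barrier at ωB97M-V/def2-TZVP by 5.3 kcal/mol: more than the allowance; without the median added the miss is 6.8 kcal/mol; this step is one of the 99 steps counted.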